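The bonds to make and break come straight from `C[C:6]#[N+:9][C-:5](Oc1ccccc1)[CH:8]=[CH2:1]>>C[C:6]1=[N:9][C:5](Oc2ccccc2)=[CH:8][CH2:1]1`: C6-C1 is the one to make, and none has to break outright. As drawn, from left to right, this step is a 1,5-electrocyclisation of a C-vinyl nitrile ylide. The reactant is an open chain of five atoms in a row, C6, N9, C5, C8 and C1, with a formal plus charge on N9 and a formal minus charge on C5. C6 bears a methyl group and is tied to N9 by a triple bond. C5 bears a phenoxy group through its oxygen and links N9 to the vinyl group, whose inner carbon C8 holds one hydrogen and whose end carbon C1 is a methylene. The two ends of the chain, C6 and C1, are the atoms to be joined. C6-C1 closes a five-membered ring of those same five atoms. C8-C1 drops to a single bond, and C5-C8 rises to a double bond. In the product, which carries no formal charges, C6 holds the methyl group and a double bond to N9, C1 is a ring methylene, and C5 holds the phenoxy group on its new double bond. One level throughout, B3LYP-D3(BJ)/def2-SVP, gas phase, geometries and harmonic frequencies included; in this class one molecule passes through the saddle point; each barrier is taken from the reactant at its lowest located minimum. No vibration is ever at rest; what all of them keep at absolute zero is the zero-point energy, and its change enters the barrier. This step's barrier is 11.6 kcal/mol in electronic energy and 11.3 kcal/mol with zero-point energy: a correction of -0.3 kcal/mol. The class is counted over 73 steps: their median correction is -0.5 kcal/mol, and four in five of them fall between -0.6 kcal/mol and -0.3 kcal/mol; the step told here lies at the upper end of that range. With only the electronic barrier of a further step in hand: take off 0.5 kcal/mol, keep 0.2 kcal/mol as margin; at least four of five counted steps lay inside. For this step the median correction gives 11.1 kcal/mol, the computed barrier 11.3 kcal/mol: a gap of 0.2 kcal/mol, inside the margin.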